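Let us read the drawing before anything else. The reactant is `C=[C:8]([CH:7]=O)/[CH:4]=[C:2](/N)O`. C8 carries a terminal methylene group by a double bond, the formyl carbon C7, and C4. C4 is a methine carbon joined by a double bond to C2, and C2 bears an amino group and a hydroxyl group. The product is `C=[C:8]=[CH:4][C:2](N)(O)[CH:7]=O`. There the formyl carbon sits on C2, which now has four single bonds, and C8 stands in the middle of a cumulated pair of double bonds.

What has to change between the two drawings? C2-C7 forms. C8-C7 breaks. C8-C4 rises to a double bond, and C2-C4 drops to a single bond. The reacting atoms C7, C8, C4 and C2 make a ring of four atoms at the saddle point, with the formyl carbon held between its old and its new partner.

What would one guess from the structures alone? The forecaster reasoned that a shift of a carbon group over three atoms should be intrinsically difficult, because the migrating carbon could not keep good overlap with both termini at once. It reasoned that the amino and hydroxyl groups would push electron density toward the receiving carbon, and that the carbonyl group would take some up, so that the barrier should be eased somewhat. The forecaster thought that giving up the conjugated aldehyde would cost energy, so that both partial bonds should be rather short, with the forming one expected to be the longer of the two. The forecaster argued that the acyl carbon could stabilise itself through its own carbonyl group as it detaches, so that the breaking bond should be further along than the forming one.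

Now we look at the geometry of the saddle point, where the calculation gives this result: C2-C7 at the transition state, 1.87 Å, and C8-C7, 1.89 Å, are about the same. For the forming bond, the blind forecast of 2.15 Å for C2-C7 at the transition state came out 0.28 Å too long. For the breaking bond, the forecast of 2.05 Å for C8-C7 came out 0.16 Å too long.

How far has each bond come? A word on terms: by bond order is meant the Wiberg bond order in the IAO basis, by charge the IAO charge, at B3LYP-D3(BJ)/def2-SVP on the data set's geometries. The calculation gives a C2-C7 bond order of 0.47 at the transition state and a C8-C7 bond order of 0.47. Expressed as shares, C2-C7 has made 50% of its change in bond order, and C8-C7 has made 55% of its change in bond order. The blind forecast that C8-C7 would be further along than C2-C7 at the transition state stays open: the calculation does not settle it. The two bonds of the carbon frame show a C8-C4 bond order of 1.27 at the transition state and a C2-C4 bond order of 1.13. Where does the saddle point stand between the two sides? By the calculation, this is a central transition state.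

Does the formyl carbon carry charge while it is held between two carbons? The calculation puts a charge of 0.20 e on C7 at the transition state, next to a charge of 0.27 e on C2.

Only now do we ask for heights, and we fix the convention: energies are given in electronic energy at B3LYP-D3/TZVP in the gas phase, unless something else is named, and a barrier is counted from the reactant as the data set optimised it on its own. The energies are the RGD1 data set's own, at B3LYP-D3/TZVP; the set assigned the saddle point to this reaction with a trained classifier and reports no path followed from it at a DFT level; bond orders and charges are ours, at B3LYP-D3(BJ)/def2-SVP on the data set's geometries. For the climb the calculation gives a 79.5 kcal/mol barrier in electronic energy at B3LYP-D3/TZVP in the gas phase (above the reactant as the data set optimised it on its own). Held against that number, the blind forecast of 41.0 kcal/mol for the barrier in electronic energy at B3LYP-D3/TZVP in the gas phase (above the reactant as the data set optimised it on its own) came out 38.5 kcal/mol too low. Comparing the two sides, the calculation gives a reaction energy of 22.9 kcal/mol in electronic energy at B3LYP-D3/TZVP in the gas phase (between the molecules of the two sides, each as the data set optimised it on its own). For the way back, the calculation leaves a reverse barrier of 56.6 kcal/mol in electronic energy at B3LYP-D3/TZVP in the gas phase (above the product as the data set optimised it on its own).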